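`O=[C:5](O)[O:1][CH2:9][O:2]O`

C5-O2 has to form, C5-O1 has to break and C9-O2 has to break in the step `O=[C:5](O)[O:1][CH2:9][O:2]O>>[O:1]=[CH2:9].O=[C:5](O)[O:2]O`. The steps of its class are taken from two public data sets and computed anew: those in which the same pattern of bonds between the same elements forms, breaks and changes in order.

The reactant, `O=[C:5](O)[O:1][CH2:9][O:2]O`, is a small molecule of two carbons and five oxygens, and each carbon is a reacting atom. C5 is the carbon of a monoester of carbonic acid: it carries a doubly bonded oxygen, a hydroxyl group and the ester oxygen O1. O1 has no other partner than C5 and C9, and it links the two carbons. C9 is a methylene carbon, with two hydrogens, and stands between two oxygens, O1 and O2. O2 is bonded to C9 and to the oxygen of a hydroxyl group, and these two oxygens make up a hydroperoxy group on C9.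

One bond forms and two break in this step. C5-O2 forms as a new bond. C5-O1 breaks, and C9-O2 breaks. C9-O1 rises to a double bond. The oxygen-oxygen bond of the hydroperoxy group stays as drawn, and it travels with O2 from one carbon to the other. No hydrogen changes its partner: the two on C9 stay there, and so do the hydroxyl hydrogens. The doubly bonded oxygen and the hydroxyl group on C5 also stay where they are drawn. At the saddle point the reacting atoms C5, O1, C9 and O2 form a ring of four atoms.

Two molecules come out: formaldehyde, `C=O`, and `O=[C:5](O)[O:2]O`, a peroxy acid in which C5 now bears the hydroperoxy group through O2 in place of the ester link.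

Counted from the minimum at the reactant end of the path: electronic energies, gas phase, geometries from B3LYP-D3(BJ)/def2-SVP throughout. Between B3LYP/def2-SVP and B3LYP-D3(BJ)/def2-SVP this step's barrier moves by -0.8 kcal/mol: from 57.0 kcal/mol to 56.2 kcal/mol. That move has a median of -0.7 kcal/mol in its class (112 steps computed alike) and runs from -1.5 kcal/mol to -0.1 kcal/mol in eight of ten: this step lies inside that span. A next step of this class computed alike: its barrier at B3LYP/def2-SVP plus the class's median, give or take 0.8 kcal/mol, is what to expect at B3LYP-D3(BJ)/def2-SVP: it held in eight of ten or more of these steps. For this step too the sum came within the allowance: 56.3 kcal/mol, 0.1 kcal/mol from its barrier at B3LYP-D3(BJ)/def2-SVP; taken as it is, the barrier at B3LYP/def2-SVP misses that at B3LYP-D3(BJ)/def2-SVP by 0.8 kcal/mol; this step is one of the 112 steps counted.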